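The ring of atoms where the bonds change has five members at the saddle point, and the reaction as drawn shows where they come from: `CC(=O)[C:4]#[N+:6][O-:8].O=[N+]([O-])/[CH:2]=[CH:1]/C(F)(F)F>>CC(=O)[C:4]1=[N:6][O:8][C@H:2]([N+](=O)[O-])[C@H:1]1C(F)(F)F`. On the left stands a nitrile oxide, `CC(=O)[C:4]#[N+:6][O-:8]`. I read it as a straight chain of three atoms: C4 carries the acetyl group and is triple-bonded to N6, N6 bears the formal plus charge, and O8 at the end bears the formal minus charge. The other reactant, `O=[N+]([O-])/[CH:2]=[CH:1]/C(F)(F)F`, is an alkene with one group on each carbon. C2 carries the nitro group, C1 carries the trifluoromethyl group, each has one hydrogen, and the two groups stand on opposite sides of the double bond as drawn.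

This is the usual cycloaddition count: three atoms from one molecule and two from the other. The ends of the chain are C4 and O8, and the ends of the alkene are C1 and C2, which leaves two possible pairings. The drawn product takes one of them. C4-C1 forms and O8-C2 forms, so oxygen ends up on the carbon with the nitro group. C1-C2 drops to a single bond, and C4-N6 drops from a triple to a double bond. N6-O8 is drawn single on both sides.

The drawn product, `CC(=O)[C:4]1=[N:6][O:8][C@H:2]([N+](=O)[O-])[C@H:1]1C(F)(F)F`, is a five-membered ring that runs C4, N6, O8, C2, C1 and back to C4. All three groups are still there: acetyl on C4, nitro on C2, trifluoromethyl on C1. C1 and C2 are both stereocentres as drawn. Every atom of both reactants ends up in this one product. How high is the barrier to this step?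

No structure was relaxed in a solvent: each number there rests on single points at the gas-phase geometries and is set against the gas phase; energies are electronic, at B3LYP-D3(BJ)/def2-SVP, the barrier counted from the complex of the two partners; 0.5 kcal/mol or less counts as about the same. For this ring closure the calculation finds a barrier of 12.4 kcal/mol in the gas phase. The nitro group on C2 stays intact in the drawn product. In the conductor-like model acetonitrile raises the barrier by 0.5 kcal/mol and toluene raises it by 0.2 kcal/mol: both count as about the same as in the gas phase. In SMD acetonitrile raises the barrier by 0.7 kcal/mol and toluene raises it by 0.8 kcal/mol. The acetyl group on C4 also stays intact as drawn. The two continuum models part most for toluene: SMD gives a barrier 0.6 kcal/mol higher than the conductor-like model. By charge is meant the IAO charge. The labelled atoms are C4, N6 and O8 of the nitrile oxide and C1 and C2 of the alkene, and at them C4-C1 and O8-C2 form, C4-N6 drops from a triple to a double bond, and C1-C2 drops to a single bond. At the transition state the labelled atoms bear 0.17 e less charge, signs aside, than at the reactant end of the path. In every 100 steps computed alike whose labelled atoms bear over 0.10 e less charge, signs aside, at the transition state, acetonitrile in the conductor-like model lowers the barrier in 31, raises it in 33 and leaves it about the same in 36: this step belongs to the 36 with about the same barrier; in SMD acetonitrile raises this step's barrier.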